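Student: How would I work out, from the drawings alone, how high the barrier of this ethyl shift is and which of its two bonds has changed further at the saddle point?

Here is the problem as it is set. The reaction is `[H]/[N:1]=[N+:7](/[C:4](C)=[CH:8]\[C-:3]=C)[CH2:6]C>>[H]/[N:1]=[N:7]/[C:4](C)=[CH:8]\[C:3](=C)[CH2:6]C`. On the convention of the answer: the level is B3LYP-D3/TZVP in the gas phase and the energies are given in electronic energy, unless something else is named; a barrier is counted from the reactant as the data set optimised it on its own. The energies are the RGD1 data set's own, at B3LYP-D3/TZVP; the set assigned the saddle point to this reaction with a trained classifier and reports no path followed from it at a DFT level; bond orders and charges are ours, at B3LYP-D3(BJ)/def2-SVP on the data set's geometries. How high is the barrier, and which of the two bonds, C6-N7 or C6-C3, is further along at the transition state?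

Begin with the drawings. In the reactant N7 bears a formal positive charge and three neighbours: N1, C4 and the methylene carbon C6 of an ethyl group. C3 bears the formal negative charge and is reached from N7 through C4 and C8. In the product the ethyl group stands on C3, both formal charges are gone, and N7 has two neighbours. So C6-N7 breaks and C6-C3 forms. The reacting atoms N7, C4, C8, C3 and C6 make a ring of five at the saddle point, with the saturated carbon C6 placed between N7 and C3.

What would one expect from that? The forecaster reasoned that the shift cancels the charge separation in one act and that the product should be much the more stable side. It reasoned that the transition state should therefore be reactant-like. The forecaster argued that a saturated carbon overlaps poorly with two centres at once, so that a real barrier should remain. It thought that the positive nitrogen would weaken its bond to the ethyl carbon and that the carbanion would be a strong nucleophile, so that the cost should be moderate. For the geometry the forecaster pictured the breaking bond stretched and expected the forming bond to be the longer of the two.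

Now the energies. For the step as a whole the calculation gives a reaction energy in electronic energy at B3LYP-D3/TZVP in the gas phase (between the molecules of the two sides, each as the data set optimised it on its own) that comes to -25.1 kcal/mol. For the climb it gives a 46.1 kcal/mol barrier in electronic energy at B3LYP-D3/TZVP in the gas phase (above the reactant as the data set optimised it on its own). On the height: the blind forecast of 22.0 kcal/mol for the barrier in electronic energy at B3LYP-D3/TZVP in the gas phase (above the reactant as the data set optimised it on its own) lies 24.1 kcal/mol under the calculated value. For the way back the calculation gives a reverse barrier in electronic energy at B3LYP-D3/TZVP in the gas phase (above the product as the data set optimised it on its own) that comes to 71.2 kcal/mol.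

Next the geometry of the five-membered ring. The calculated saddle point shows lengths of 2.36 Å for C6-C3 and 2.22 Å for C6-N7 at the transition state. On the forming bond: the forecast of 2.30 Å for C6-C3 is 0.06 Å shorter than the calculated value and counts as a hit. On the breaking bond: the forecast of 2.05 Å for C6-N7 is 0.17 Å shorter than the calculated value.

Distances alone do not say how far a bond has changed, and for that one turns to bond orders: bond orders are Wiberg bond orders in the IAO basis and charges are IAO charges, at B3LYP-D3(BJ)/def2-SVP on the data set's geometries. The calculation gives a C6-C3 bond order of 0.33 at the transition state and a C6-N7 bond order of 0.34. On how far each has come: C6-C3 has made 33% of its change in bond order, and C6-N7 has made 65% of its change in bond order. On the position of the transition state: the two forming and breaking bonds have made 49% of their change in bond order on average, and the saddle point is central. The chain between N7 and C3 takes part as well, and the calculation gives a C3-C8 bond order of 1.53 at the transition state, a C4-C8 bond order of 1.30 and an N7-N1 bond order of 1.61. As for the charges, it finds C6 with a charge of -0.23 e, C3 with a charge of 0.01 e and N7 with a charge of 0.00 e.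

The answer: a barrier of 46.1 kcal/mol in electronic energy at B3LYP-D3/TZVP in the gas phase (above the reactant as the data set optimised it on its own); C6-N7 further along than C6-C3 at the transition state.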